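The bond that forms in `COC(=O)[C:2](/[CH:1]=[CH:4]/c1ccc(F)cc1)=[N+:8]=[N-:3]>>COC(=O)[C:2]1=[CH:1][C@H:4](c2ccc(F)cc2)[N:3]=[N:8]1` is C4-N3, and the drawing marks none as broken. Three further bonds change their drawn order: C4-C1 and C2-N8 each drop to a single bond and C1-C2 rises to a double bond. N8-N3 is drawn as a double bond on both sides. As drawn, from left to right, this step is a 1,5-electrocyclisation of a vinyldiazo compound to a 3H-pyrazole.

Reactant and product are isomers, and one molecule goes over into one molecule. In the reactant `COC(=O)[C:2](/[CH:1]=[CH:4]/c1ccc(F)cc1)=[N+:8]=[N-:3]` the sole ring is the aryl ring. Its carbon C2 has three neighbours: the carbonyl carbon of a methyl ester, the alkene carbon C1, and N8, the inner nitrogen of the diazo group. As drawn, N8 carries a formal positive charge and the terminal nitrogen N3 a formal negative charge. The alkene joins C1 to C4 and is drawn trans. The labelled atoms thus run in one line, N3, N8, C2, C1, C4, and the two ends of that line are the two atoms of the new bond.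

The product `COC(=O)[C:2]1=[CH:1][C@H:4](c2ccc(F)cc2)[N:3]=[N:8]1` contains a five-membered ring with two adjacent nitrogen atoms. Going round this ring from C2, one meets C1, C4, N3 and N8, and N8 is joined back to C2. The drawn product carries no formal charges.

Now the groups at the reacting atoms. Of the two atoms of the new bond, C4 bears the para-fluorophenyl group and one hydrogen, and N3 bears no substituent at all. The fluorine stands on the aryl ring, para to the carbon attached to C4. The ester group stands on C2, the middle atom of the line, whose neighbours within the line are C1 and N8. It stays on C2 in the product, outside the ring. C1 carries one hydrogen in both drawings, and C4 likewise keeps its hydrogen, so no hydrogen moves between atoms. In the product, C4 has four different neighbours, namely hydrogen, the aryl group, C1 and N3, and it is a stereocentre, drawn as a single configuration.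

At B3LYP-D3(BJ)/def2-SVP in the gas phase: electronic energies, counted from the minimum at the reactant end of the path; a bond's progress is the share made of its change in Wiberg bond order between the path's two ends. The barrier comes to 27.6 kcal/mol, the reaction energy to +7.6 kcal/mol. The saddle point has C4-N3 at 2.16 Å (bond order 0.43). There the forming bond has come 40% of its way; in its class, 58 steps computed alike, the median is 41% and eight of ten lie between 38% and 43%: this step lies inside that span. Halved at the median of their reaction energies, -2.4 kcal/mol, these steps show a median of 40% at the saddle points of the half with the lower reaction energies and of 42% in the other half: in this class the bonds have come less far at the saddle points of the steps with the lower reaction energies; this step is of the half with the higher reaction energies. Taken class by class, 87 classes computed alike: the classes' saddle points lie at a median of 27% in the third with the most downhill median reaction energies (-107.9 kcal/mol to -31.5 kcal/mol), 39% in the middle third, 51% in the third at the uphill end (-9.5 kcal/mol to +39.7 kcal/mol); this step's class, at -2.4 kcal/mol, belongs to the last third; for related steps textbooks know this direction, the more downhill the earlier the saddle point, as the Hammond postulate. Eight of ten or more of the steps of this step's class keep within 3 points of its median; allow for as much on a next step of the class; less far the lower that next step's reaction energy. This step's reaction energy is better taken from ωB97M-V/def2-TZVP, which on the same geometries gives -2.6 kcal/mol. Whether the step is uphill or downhill therefore depends on the level. At ωB97M-V/def2-TZVP the median reaction energy for this step's class would be about -9 kcal/mol in place of -2.4 kcal/mol.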